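`Cl[C:2]1=[CH:9][CH:3]=[CH:4]C1.N#C[CH:5]=[CH2:6]>>N#C[C@H:5]1[C@@H:4]2C[C@@:2](Cl)([CH:9]=[CH:3]2)[CH2:6]1`

`Cl[C:2]1=[CH:9][CH:3]=[CH:4]C1.O=C[CH:5]=[CH2:6]>>O=C[C@@H:5]1[C@H:4]2C[C@:2](Cl)([CH:9]=[CH:3]2)[CH2:6]1`

As drawn, from left to right, either reaction is a Diels-Alder reaction.

Both reactions start from one diene, `Cl[C:2]1=[CH:9][CH:3]=[CH:4]C1`, a five-membered carbon ring. C2 carries the chlorine, C2-C9 and C3-C4 are its two double bonds, and an unlabelled methylene carbon links C4 back to C2. The diene ends are therefore C2 and C4. Each partner is a substituted alkene with C6 as its methylene end and C5 as the carbon that bears a substituent: `[CH2:6]=[CH:5]C#N` in the cyano member and `[CH2:6]=[CH:5]C=O` in the formyl member. In both members C2-C6 forms and C4-C5 forms, and no bond breaks as drawn. C2-C9 drops to a single bond, C3-C4 drops to a single bond, C9-C3 rises to a double bond, and C6-C5 drops to a single bond. The one group that is changed is the substituent on C5, cyano in one member and formyl in the other. It stands directly on an atom that gains a new bond. Each product is a bridged bicycle, `N#C[C@@H:5]1[CH2:6][C@:2]2(Cl)[CH:9]=[CH:3][C@H:4]1C2` for the cyano member and `O=C[C@H:5]1[CH2:6][C@@:2]2(Cl)[CH:9]=[CH:3][C@@H:4]1C2` for the formyl member. Its new six-membered ring runs through C2, C9, C3, C4, C5 and C6, and the methylene carbon bridges C2 and C4. Chlorine stays on the bridgehead C2, and the changed group stays on C5, beside the bridgehead C4.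

Either member's barrier starts from the separated molecules; at 1.0 kcal/mol or less a gap counts as too close to call; each structure is the one optimised in the gas phase, with the solvent model added by a single-point calculation; the barriers are given in electronic energy, all of them at B3LYP-D3(BJ)/def2-SVP. In the gas phase the barrier is 9.3 kcal/mol for the cyano member and 7.1 kcal/mol for the formyl member; the formyl member's is the lower by 2.2 kcal/mol. In a conductor-like polarizable continuum model of toluene one finds a barrier of 9.2 kcal/mol for the cyano member and of 7.3 kcal/mol for the formyl member; the formyl member's is the lower by 1.9 kcal/mol. From the gas phase to the conductor-like model of toluene the cyano member's barrier moves by -0.1 kcal/mol and the formyl member's by +0.2 kcal/mol; the formyl member's barrier less the cyano member's makes a gap of -2.2 kcal/mol before the change and of -1.9 kcal/mol after, a move of 0.3 kcal/mol. For the 3,493 pairs counted in this class, which 3,736 reactions make up, a gap moves by 0.2 kcal/mol in the median where a barrier moves by 0.4 kcal/mol (sizes alone), and by 0.5 kcal/mol or less in eight pairs of ten; the order that is called in the gas phase, in 2,041 pairs, stands in the conductor-like model of toluene in 1,891, is turned round in none and is too close to call in 150; the count takes in this pair too. Where a further pair of the class comes in, the gap in the conductor-like model of toluene is estimated as the gap in the gas phase, plus or minus 0.5 kcal/mol in eight cases of ten; the barriers themselves move at least twice as far: 0.4 kcal/mol in the median against 0.2 kcal/mol; how true the continuum model is lies outside these numbers. The gap of this pair moves by 0.3 kcal/mol, which lies within the 0.5 kcal/mol that covers eight cases of ten; the order of the two holds, with the formyl member the lower in the gas phase as in the conductor-like model of toluene.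

How often such an estimate holds was counted on some computed cases of the class; for further cases it may hold less often.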